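`C/[CH:7]=[S+:4]/[O-:5].C[C:8]#[C:6]c1ccoc1`

Three carbons take part in this reaction, and each carries something different. C7 bears a methyl group and a hydrogen, C8 bears a methyl group, and C6 bears a furan ring, joined through a ring carbon that has no bond to the ring oxygen. None of the furan ring's own atoms is among the reacting atoms.

C7 belongs to the reactant `C/[CH:7]=[S+:4]/[O-:5]`, a chain of three atoms in which C7 is double-bonded to S4 and S4 is bonded to O5. As drawn, S4 holds a formal positive charge and O5 a formal negative charge. The methyl group on C7 stands trans to O5 across the double bond, which places the hydrogen on the side of O5. S4 carries no substituent besides C7 and O5. C6 and C8 are the two ends of the triple bond in the other reactant, `C[C:8]#[C:6]c1ccoc1`, an internal alkyne with the methyl group at one end and the furan ring at the other.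

The two molecules join end to end, and two bonds form: C7-C6 forms at one end of the chain, and O5-C8 forms at the other. In the same step, C7-S4 drops to a single bond and C6-C8 drops from a triple to a double bond. The formal charges are absent from the drawn product.

That product, `C[C:8]1=[C:6](c2ccoc2)[C@H:7](C)[S:4][O:5]1`, has a ring of five atoms, running C7, S4, O5, C8, C6. The methyl group and the hydrogen remain on C7, which now has four different substituents and is drawn as a stereocentre, flanked in the ring by S4 and C6. The second methyl group remains on C8, the ring neighbour of O5. The furan ring remains on C6, which stands between C7 and C8.

For this reaction's class there is a card, counted over 39 reactions that we computed ourselves; as drawn, each is a 1,3-dipolar cycloaddition of a sulfine (a thiocarbonyl oxide) to an alkyne, and each has a path that joins its two ends; all of them pair a thiocarbonyl S-oxide with an internal alkyne, and vary in the group trans to the oxygen on the thiocarbonyl S-oxide's hydrogen-bearing carbon and in the group on the triple bond across from the methyl group. Energies are electronic energies at ωB97M-V/def2-TZVP//B3LYP-D3(BJ)/def2-SVP in the gas phase; a barrier counts from the separated molecules. The card's barriers have a median of 21.2 kcal/mol; eight of ten lie between 17.9 kcal/mol and 24.1 kcal/mol. Tried on its own members, each left out in turn, the median of the others misses the calculated barrier by 2.0 kcal/mol on the mean; 49% of these estimates lie within two kcal/mol. Made without this reaction, the estimate is 21.2 kcal/mol. Its calculated barrier is 21.4 kcal/mol. That lies inside the span of the card's middle eight tenths. The estimate is 0.2 kcal/mol too low; this miss is smaller than the card's mean error, 2.0 kcal/mol. At the saddle point, C7-C6: between 2.16 Å and 2.31 Å in eight of ten of the card's reactions, 2.28 Å by the card's estimate, 2.30 Å in the calculation; O5-C8: between 2.09 Å and 2.28 Å in eight of ten of the card's reactions, 2.20 Å by the card's estimate, 2.06 Å in the calculation. Judged by how far the bond changes have come, the transition state is early.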